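The bonds to make and break are read from `C[B:3](C)[CH2:6][C:1](c1ccoc1)=[O:9]>>C[B:3](C)[O:9][C:1](c1ccoc1)=[CH2:6]`: B3-O9 has to be made and B3-C6 has to be broken. As drawn, from left to right, this step is a 1,3-shift of boron from carbon to oxygen in an alpha-boryl ketone.

What is the reactant? It is a ketone. C1 is the carbonyl carbon, joined by a double bond to O9 and by single bonds to C6 and to a furan ring. C6 is a methylene carbon standing between C1 and B3. B3 has three bonds, all to carbon: one to C6 and one to each of two methyl groups. O9 has its double bond to C1 and no other bond.

What sits at the reacting atoms beyond these four? On B3 there are the two methyl groups. On C1 there is the furan ring, a five-membered ring with one oxygen atom. It is joined to C1 through a ring carbon that has one ring carbon between itself and the ring oxygen. As drawn, the methyl groups and the furan ring keep all their bonds.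

Which other bonds change? Two bonds between atoms that stay joined change their order: C6-C1 rises to a double bond, and C1-O9 drops to a single bond.

What is new in the product? B3 now bears O9 and the two methyl groups, and O9 links B3 to C1. C1 bears O9, the furan ring and a double bond to C6, which is now a terminal methylene carbon.

Both barriers are electronic energies in the gas phase, counted from the reactant at its lowest located minimum, on geometries from B3LYP-D3(BJ)/def2-SVP. Between B3LYP/def2-SVP and B3LYP-D3(BJ)/def2-SVP this step's barrier moves by +0.7 kcal/mol: from 8.7 kcal/mol to 9.4 kcal/mol. Of its class 50 steps are computed alike: for them that move has a median of +0.7 kcal/mol, and eight of ten lie between 0.0 kcal/mol and +1.4 kcal/mol: this step lies inside that span. What to allow for on a next step of this class computed alike: 0.7 kcal/mol around the barrier at B3LYP/def2-SVP with the class's median added, as in eight of ten or more of these steps. For this step too the sum came within the allowance: 9.4 kcal/mol, 0.0 kcal/mol from its barrier at B3LYP-D3(BJ)/def2-SVP; without the median added the miss is 0.7 kcal/mol; this step is itself among the 50 steps counted.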